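In `CC[C:4]#[N+:5][CH2-:3].CCC/[CH:7]=[CH:2]\C>>CCC[C@@H:7]1[CH2:3][N:5]=[C:4](CC)[C@@H:2]1C`, an ethyl group sits on C4 of the nitrile ylide `[CH2-:3][N+:5]#[C:4]CC`, and C3 is a methylene end with the formal negative charge, joined to N5, which bears the formal positive charge. In the alkene `C/[CH:2]=[CH:7]\CCC`, C2 carries a methyl group and C7 a propyl group, each with one hydrogen, and the two groups stand cis across the double bond. As drawn, from left to right, this step is a 1,3-dipolar cycloaddition of a nitrile ylide to an alkene. The ylide offers its two carbon ends, C3 and C4, separated by N5; the alkene offers C2 and C7. Two bonds form: C4-C2 joins the ethyl-bearing carbon to the methyl-bearing carbon, and C3-C7 joins the methylene end to the propyl-bearing carbon. C2-C7 drops to a single bond. The product `CCC[C@@H:7]1[CH2:3][N:5]=[C:4](CC)[C@@H:2]1C` holds a new five-membered ring of C2, C4, N5, C3 and C7, with a carbon-nitrogen double bond in the place of the ylide's triple bond and no formal charges. C2 and C7 are stereocentres as drawn, each bearing its alkyl group and one hydrogen. The geometries come from B3LYP-D3(BJ)/def2-SVP; the barriers, electronic energies in the gas phase, count from the separated molecules. From M06-2X/def2-TZVP to ωB97M-V/def2-TZVP this step's barrier goes from 9.1 kcal/mol to 8.6 kcal/mol: by -0.5 kcal/mol. The median move among 250 steps of its class computed alike is -0.2 kcal/mol; eight of ten moves range from -0.5 kcal/mol to +0.1 kcal/mol: this step lies at the lower edge of that span. A small median move, -0.2 kcal/mol: the allowance is what to mind; the barrier at ωB97M-V/def2-TZVP of a next step computed alike is estimated by its barrier at M06-2X/def2-TZVP with the class's median added, give or take 0.3 kcal/mol: for eight of ten or more of the counted steps the allowance was enough. The bare distance between this step's two barriers is 0.5 kcal/mol; the class's median added gives a sum of 8.9 kcal/mol, 0.3 kcal/mol away: within the allowance. This step is not among the 250 steps counted.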